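`C/[CH:6]=[N+:9](/C)[O-:2].COC(=O)OC[C:7]#[CH:8]>>COC(=O)OC[C:7]1=[CH:8][C@H:6](C)[N:9](C)[O:2]1`

`C/[CH:6]=[N+:9](/C)[O-:2].CCOC[C:7]#[CH:8]>>CCOC[C:7]1=[CH:8][C@@H:6](C)[N:9](C)[O:2]1`

The pair shown is made of two reactions of a single class: from left to right as drawn, a 1,3-dipolar cycloaddition of a nitrone to an alkyne each time.

The methoxycarbonyloxy member and the ethoxy member start from one and the same nitrone: C6 carries a methyl group and a hydrogen and is double-bonded to N9, which bears a methyl group, a formal plus charge and O2 with its formal minus charge. Its partner on the left-hand side is a terminal alkyne in each member, with C8 as the end carbon, holding a hydrogen, and C7 as the inner carbon, holding a methylene. On the right-hand side each member has a single molecule, built on a five-membered ring of O2, N9, C6, C8 and C7. Two new bonds make that ring: C6-C8 forms and O2-C7 forms. C6-N9 drops to a single bond, the triple bond C7-C8 is now a double bond, and the formal charges on N9 and O2 are gone. The one group that differs hangs on the methylene: a methoxycarbonyloxy group in the methoxycarbonyloxy member, an ethoxy group in the ethoxy member. On both sides that group is bonded through oxygen to the methylene carbon, and this carbon is bonded to C7. So the changed group sits further off from the atoms whose bonds change, with the methylene carbon between it and C7.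

Neither kind of energy has structures of its own: structures and harmonic frequencies are those of B3LYP-D3(BJ)/def2-SVP; a difference of 1.0 kcal/mol or less is too close to call; above that, the lower reaction energy is the more negative or less positive one; the reaction energies compared come from the single level B3LYP-D3(BJ)/def2-SVP, for the gas phase; right-hand side less left-hand side, taken between the separate, relaxed molecules of the two sides: that is either member's reaction energy; in the free energies the temperature is 298.15 K and each molecule is an ideal gas at 1 atm; two molecules end as one in both reactions: translation and rotation are given up for vibration, a loss of entropy that the free energy counts and the electronic energy does not. In electronic energy the methoxycarbonyloxy member shows a reaction energy of -51.2 kcal/mol, the ethoxy member one of -49.5 kcal/mol: the methoxycarbonyloxy member is lower in reaction energy by 1.7 kcal/mol. The methoxycarbonyloxy member has a reaction energy of -33.3 kcal/mol in free energy, the ethoxy member one of -31.9 kcal/mol; the difference comes to 1.4 kcal/mol, and the lower value belongs to the methoxycarbonyloxy member. The difference, the ethoxy member's reaction energy less the methoxycarbonyloxy member's, is itself a reaction energy: that of a formal exchange, the ethoxy member's reaction run forwards and the methoxycarbonyloxy member's run backwards. On going from electronic energy to free energy the reaction energy of the methoxycarbonyloxy member shifts by +17.9 kcal/mol, the one of the ethoxy member by +17.6 kcal/mol; the difference between the two changes by 0.3 kcal/mol, from +1.7 kcal/mol to +1.4 kcal/mol. From 305 reactions of this class 299 pairs were formed and counted: signs aside, the median is 16.8 kcal/mol for a reaction energy's shift and 0.5 kcal/mol for a difference's change, and 1.1 kcal/mol bounds the change in eight pairs out of ten; for the 191 pairs that can be ranked in electronic energy, the ranking in free energy is the same in 175, reversed in none and too close to call in 16; this pair was itself counted. If a further pair from the class is to be judged, the difference in electronic energy is kept as the estimate in free energy, with 1.1 kcal/mol either way covering eight cases out of ten; the ranking is kept in 175 of 191 ranked pairs; single reaction energies are shifted at least twice as much, 16.8 kcal/mol against 0.5 kcal/mol in the median; agreement between the two settings is counted; the accuracy of the harmonic treatment is a separate matter. In this pair the difference changes by 0.3 kcal/mol, within the rule's 1.1 kcal/mol; and the methoxycarbonyloxy member keeps the lower reaction energy from electronic energy to free energy.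

How often such an estimate holds was counted on some computed cases of the class; for further cases it may hold less often.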